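`C=C/[CH:6]=[N+:7](/C)[O-:8].O=C/[CH:9]=[CH:2]/C(F)(F)F>>C=C[C@H:6]1[N:7](C)[O:8][C@H:2](C(F)(F)F)[C@H:9]1C=O`

`C/[CH:6]=[N+:7](/C)[O-:8].O=C/[CH:9]=[CH:2]/C(F)(F)F>>C[C@@H:6]1[N:7](C)[O:8][C@@H:2](C(F)(F)F)[C@@H:9]1C=O`

The pair shown is made of two reactions of a single class: each time, from left to right as drawn, a 1,3-dipolar cycloaddition of a nitrone to an alkene.

The single change between the two structures lies at C6: the vinyl member carries a vinyl group there, the methyl member a methyl group. The left-hand side of each reaction holds two separate molecules. The first is the nitrone, in which C6 is doubly bonded to N7, and N7 bears a methyl group and O8, with a positive formal charge on N7 and a negative one on O8. The second, identical in both members, is an alkene: C9 and C2 share a double bond, C9 bears a formyl group and C2 a trifluoromethyl group. The right-hand side of each reaction holds one molecule, with a five-membered ring of C6, N7, O8, C2 and C9. Two bonds are new there, C6-C9 and O8-C2, and the formal charges are gone. C6-N7 drops to a single bond, and C9-C2 drops to a single bond. The changed group stands on C6, an atom whose bonds change: on the left-hand side on a carbon of the C6-N7 double bond, on the right-hand side on the ring carbon that carries the new bond to C9.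

A reaction energy is, for both members, the difference between the separate, relaxed molecules of the two sides, left-hand side subtracted from right-hand side; the same structures, those optimised in the gas phase, are used in both media; lower means further towards the negative; at 1.0 kcal/mol or less apart, two reaction energies are too close to call; the reaction energies compared are electronic ones, from the single level B3LYP-D3(BJ)/def2-SVP.

For the reaction energy in the gas phase the calculation returns -22.1 kcal/mol for the vinyl member and -28.5 kcal/mol for the methyl member: the methyl member is lower in reaction energy by 6.4 kcal/mol.

The vinyl member has a reaction energy of -18.4 kcal/mol in a conductor-like polarizable continuum model of acetonitrile, the methyl member one of -24.5 kcal/mol; the methyl member's reaction energy is the lower of the two, by 6.1 kcal/mol.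

Run the methyl member's reaction forwards and the vinyl member's backwards, on paper: the energy of that exchange is the methyl member's reaction energy less the vinyl member's.

The shifts from the gas phase to the conductor-like model of acetonitrile are +3.7 kcal/mol (the vinyl member) and +4.0 kcal/mol (the methyl member); with its sign, the difference is -6.4 kcal/mol before and -6.1 kcal/mol after the change, 0.3 kcal/mol apart.

For 542 counted pairs from 654 reactions of the class, the median shift of a reaction energy is 4.0 kcal/mol in size, the median change of a difference 0.7 kcal/mol; eight in ten differences change by 1.4 kcal/mol or less; for the 389 pairs that can be ranked in the gas phase, the ranking in the conductor-like model of acetonitrile is the same in 333, reversed in none and too close to call in 56; the pairs counted for the class include this pair.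

For a pair of the class that was not counted, take the difference as it stands in the gas phase and use that value in the conductor-like model of acetonitrile: eight pairs out of ten stay within 1.4 kcal/mol; in 333 of the 389 ranked pairs the lower member stays the same; for a single reaction energy the median shift is 4.0 kcal/mol: at least twice a difference's 0.7 kcal/mol; whether the continuum model is right in itself, these counts do not say.

This pair's own difference changes by 0.3 kcal/mol between the two settings, within the rule's 1.4 kcal/mol; and the methyl member keeps the lower reaction energy from the gas phase to the conductor-like model of acetonitrile.

How often such an estimate holds was counted on some computed cases of the class; for further cases it may hold less often.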